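On the board we have the reaction as drawn, `OC/[C:5](=[CH:7]\CCC[CH:1]=[CH2:3])[CH:4]=[CH2:6]>>OC[C:5]1=[CH:4][CH2:6][CH2:3][C@H:1]2CCC[C@@H:7]21`, and we start with the groups on the reacting carbons. C5 carries a hydroxymethyl group and stands between C7 and C4. C7 carries a saturated chain of three methylene carbons, and that chain runs to C1. C6 and C3 are bare methylene ends.

As drawn, from left to right, this step is an intramolecular Diels-Alder reaction.

Two bonds form, C7-C1 and C6-C3. In the same step C5-C4 rises to a double bond, while C7-C5, C4-C6 and C1-C3 each drop to a single bond. The product, as drawn, holds a six-membered ring fused to a five-membered ring. The transition state we follow is the trans one.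

What height should we write down? From the structures alone, one would expect no real activation in either partner. The forecaster reasoned that the hydroxymethyl group would give only a weak push. The tether should hold the ends close, but the forecaster thought that it would twist the diene out of its planar arrangement. The trans arrangement should also cost something across the forming ring. So the forecaster expected the barrier of an unactivated thermal step, somewhat above the simplest intermolecular case. The forecaster reasoned that trading three pi bonds for two sigma bonds and one pi bond would release a great deal of energy. It expected part of that gain to go into the five-membered ring and the trans ring fusion.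

Now we agree on how we count: unless something else is named, barriers are counted from the reactant at its lowest located minimum and given in electronic energy, in the gas phase, at ωB97M-V/def2-TZVP//B3LYP-D3(BJ)/def2-SVP. The calculation finds a 28.3 kcal/mol barrier in electronic energy above the reactant at its lowest located minimum at ωB97M-V/def2-TZVP//B3LYP-D3(BJ)/def2-SVP in the gas phase. On the height of the saddle point, the blind forecast of 26.0 kcal/mol for the barrier in electronic energy above the reactant at its lowest located minimum at ωB97M-V/def2-TZVP//B3LYP-D3(BJ)/def2-SVP in the gas phase came out 2.3 kcal/mol too low.

We now walk through the kinds of energy. With the zero-point term included, we write a 28.5 kcal/mol barrier in electronic energy with zero-point energy above the reactant at its lowest located minimum at ωB97M-V/def2-TZVP//B3LYP-D3(BJ)/def2-SVP in the gas phase.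

The enthalpy of activation is the electronic energy difference corrected by the zero-point energy and the thermal energy of the molecule, with the pressure-volume term included. For this step we note a 27.5 kcal/mol barrier in enthalpy above the reactant at its lowest located minimum at ωB97M-V/def2-TZVP//B3LYP-D3(BJ)/def2-SVP in the gas phase. At B3LYP-D3(BJ)/def2-SVP in the gas phase, enthalpy in place of electronic energy moves the barrier, counted from the reactant at its lowest located minimum, by 0.8 kcal/mol: the two values count as about the same.

Turning to free energy, we have a 30.1 kcal/mol barrier in free energy (harmonic, 1 atm) above the reactant at its lowest located minimum at ωB97M-V/def2-TZVP//B3LYP-D3(BJ)/def2-SVP in the gas phase. Our treatment of the low modes brings us to a 29.7 kcal/mol barrier in free energy (low modes after Grimme, 1 atm) above the reactant at its lowest located minimum at ωB97M-V/def2-TZVP//B3LYP-D3(BJ)/def2-SVP in the gas phase. A change of standard state gives us a 30.1 kcal/mol barrier in free energy (harmonic, 1 M) above the reactant at its lowest located minimum at ωB97M-V/def2-TZVP//B3LYP-D3(BJ)/def2-SVP in the gas phase and a 29.7 kcal/mol barrier in free energy (low modes after Grimme, 1 M) above the reactant at its lowest located minimum at ωB97M-V/def2-TZVP//B3LYP-D3(BJ)/def2-SVP in the gas phase.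

Now we look at where the step leads. The path ends with a -42.7 kcal/mol reaction energy in electronic energy between the minima at the two ends of the path at ωB97M-V/def2-TZVP//B3LYP-D3(BJ)/def2-SVP in the gas phase. We also note a -39.0 kcal/mol reaction energy in electronic energy between the minima at the two ends of the path at B3LYP-D3(BJ)/def2-SVP in the gas phase. The last entry is a -37.2 kcal/mol reaction energy in electronic energy between the reactant and the product, each at its lowest located minimum at ωB97M-V/def2-TZVP//B3LYP-D3(BJ)/def2-SVP in the gas phase. The blind forecast of -33.0 kcal/mol for the reaction energy in electronic energy between the reactant and the product, each at its lowest located minimum at ωB97M-V/def2-TZVP//B3LYP-D3(BJ)/def2-SVP in the gas phase came out 4.2 kcal/mol too high.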